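In `CCC/[CH:7]=[N+:6]1/CCC(=O)[N-:8]1.C[N:1]=[CH2:2]>>CCC[C@H:7]1[N:6]2CCC(=O)[N:8]2[N:1](C)[CH2:2]1` two bonds have to be made, C7-C2 and N8-N1. C7-N6 drops to a single bond, and C2-N1 drops to a single bond in the same step. In `CCC/[CH:7]=[N+:6]1/CCC(=O)[N-:8]1`, N6 carries the formal positive charge and N8 the formal negative charge; these two nitrogens are bonded to each other, C7 bears the propyl chain, and N8 also bears the carbonyl group. In `[CH2:2]=[N:1]C`, N1 bears the methyl group and C2 is the methylene end. The chain C7, N6, N8 has C7 and N8 as its ends, and these ends take up C2 and N1 of the second molecule, so a new ring closes. The drawn product `CCC[C@@H]1CN(C)N2C(=O)CCN12` has no formal charge and holds two five-membered rings that share one nitrogen-nitrogen bond. As drawn, from left to right, this step is a 1,3-dipolar cycloaddition of an azomethine imine to an imine. This way round is one of two ways in which these two partners could add; calculation alone does not settle which way such partners take in an experiment. The transition state in the calculation has the exo shape. How high does this saddle point stand above the two separated molecules? How far does that figure move from one level to another? What does a continuum medium do to it? And where does the path end? Unless something else is named, an energy here is an electronic energy at ωB97M-V/def2-TZVP on geometries from B3LYP-D3(BJ)/def2-SVP in the gas phase and a barrier is counted from the separated molecules. This saddle point has a barrier that comes to 17.9 kcal/mol above the separated molecules, in electronic energy at ωB97M-V/def2-TZVP//B3LYP-D3(BJ)/def2-SVP in the gas phase. That figure is one entry in a series. Level after level on the same structures (the saddle point and the minima on both sides, from B3LYP-D3(BJ)/def2-SVP), the barrier in electronic energy above the separated molecules in the gas phase reads 12.5 kcal/mol at B3LYP-D3(BJ)/def2-SVP, 20.8 kcal/mol at B3LYP/6-31G(d), 18.3 kcal/mol at B3LYP-D3(BJ)/def2-TZVP, 19.5 kcal/mol at M06-2X/def2-TZVP and 17.9 kcal/mol at ωB97M-V/def2-TZVP. How far does each entry stand from the level that produced the geometries? In the first comparison, set against B3LYP-D3(BJ)/def2-SVP, B3LYP/6-31G(d)//B3LYP-D3(BJ)/def2-SVP raises the barrier, counted from the separated molecules, by 8.3 kcal/mol; both barriers are in electronic energy in the gas phase. In the second comparison, set against B3LYP-D3(BJ)/def2-SVP, B3LYP-D3(BJ)/def2-TZVP//B3LYP-D3(BJ)/def2-SVP raises the barrier, counted from the separated molecules, by 5.8 kcal/mol; both barriers are in electronic energy in the gas phase. In the third comparison, set against B3LYP-D3(BJ)/def2-SVP, M06-2X/def2-TZVP//B3LYP-D3(BJ)/def2-SVP raises the barrier, counted from the separated molecules, by 7.0 kcal/mol; both barriers are in electronic energy in the gas phase. The medium comes next, with two continuum models for each of two solvents. For the first solvent and model, at B3LYP-D3(BJ)/def2-SVP, in electronic energy, a conductor-like polarizable continuum model of acetonitrile in place of the gas phase raises the barrier, counted from the separated molecules, by 5.2 kcal/mol. For the second model of that solvent, at B3LYP-D3(BJ)/def2-SVP, in electronic energy, the SMD (solvation model based on density) continuum model of acetonitrile in place of the gas phase raises the barrier, counted from the separated molecules, by 4.2 kcal/mol. Turning to the other solvent, at B3LYP-D3(BJ)/def2-SVP, in electronic energy, a conductor-like polarizable continuum model of toluene in place of the gas phase raises the barrier, counted from the separated molecules, by 2.8 kcal/mol. For its second model, at B3LYP-D3(BJ)/def2-SVP, in electronic energy, the SMD (solvation model based on density) continuum model of toluene in place of the gas phase raises the barrier, counted from the separated molecules, by 2.0 kcal/mol. There remains the far side of the saddle point, where the new ring stands closed. The step has a reaction energy that comes to -4.1 kcal/mol between the minima at the two ends of the path, in electronic energy at B3LYP-D3(BJ)/def2-SVP in the gas phase. The step shows a reaction energy that comes to -7.7 kcal/mol between the minima at the two ends of the path, in electronic energy at ωB97M-V/def2-TZVP//B3LYP-D3(BJ)/def2-SVP in the gas phase.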